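Look at the two reactants as drawn before you think about any energy. One is propane, `CCC`: a methylene carbon between two methyl groups, nothing but carbon and hydrogen. The other is `NN(O)C=O`, a formyl group whose carbon sits on a nitrogen, and that nitrogen also bears an amino group and a hydroxyl group. Which atoms can react? The same pair of molecules has two channels to consider.

Channel 2 is written `C[CH2:4]C.N[N:1](O)[CH:3]=O>>C[CH:4](C)[CH:3]=O.N[NH:1]O`. Here C4 is the middle carbon of propane, with a methyl group on either side, and H4 is one of its hydrogens. C4-H4 breaks and N1-C3 breaks, while C4-C3 forms and H4-N1 forms. The products are `CC(C)C=O` and `NNO`.

Channel 1 is written `C[CH2:4][CH3:9].NN(O)[CH:3]=[O:10]>>C[CH3:4].NN(O)[CH:3]1[O:10][CH2:9]1`. Now C9 is a terminal carbon of propane and C4 its neighbour. C4-C9 breaks and C9-H9 breaks; C4-H9 forms, C9-C3 forms and C9-O10 forms. The products are ethane and `NN(O)C1CO1`, a three-membered ring of two carbons and one oxygen.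

What would you say from the drawings alone? The forecaster reasoned that channel 1 would have to pull a methylene unit out of an alkane and hand it to the carbonyl group. It expected the saddle point to carry much of the price of a carbene-like carbon, and it thought that the new bonds would repay only part of it. For channel 2 the forecaster pictured a four-centre exchange that would also be very demanding. It reasoned that the secondary position of propane should give up its hydrogen most readily, and that the substituted nitrogen should accept it reasonably well. The forecaster argued that channel 2 would have the lower barrier by a wide gap.

A word on conventions: barriers are counted from the separate reactants, each as the data set optimised it on its own; unless something else is named they are given in electronic energy, in the gas phase, at B3LYP-D3/TZVP. The energies are the RGD1 data set's own, at B3LYP-D3/TZVP; the set assigned each saddle point to its reaction with a trained classifier and reports no path followed from any of them at a DFT level; bond orders and charges are ours, at B3LYP-D3(BJ)/def2-SVP on the data set's geometries. On the ranking of the two: the blind forecast that channel 2 would have the lower barrier holds: the barrier in electronic energy at B3LYP-D3/TZVP in the gas phase (above the separate reactants, each as the data set optimised it on its own) on channel 2, 68.0 kcal/mol, is lower than that on channel 1, 96.5 kcal/mol. As for the size of the separation, the blind forecast of 35.0 kcal/mol for the gap by which channel 2 would lie below the other, both barriers taken in electronic energy at B3LYP-D3/TZVP in the gas phase (above the separate reactants, each as the data set optimised it on its own), came out 6.5 kcal/mol too large.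

Now to the saddle points themselves. In channel 2 the reacting atoms form a ring of four atoms, and the optimised structure has 2.10 Å for C4-C3 and 1.25 Å for H4-N1 and 1.47 Å for C4-H4 and 1.59 Å for N1-C3 at the transition state of channel 2. How far has each bond come? Note that bond orders are Wiberg bond orders in the IAO basis, at B3LYP-D3(BJ)/def2-SVP on the data set's geometries. On the two breaking bonds: C4-H4 has made 69% of its change in bond order at the transition state of channel 2, and N1-C3 has made 38% of its change in bond order. For the two bonds at C3, at the transition state of channel 2, C4-C3 and N1-C3 are about equally far along.

Turn to channel 1, where the geometry has 1.29 Å for C4-H9 and 1.71 Å for C9-C3 and 2.40 Å for C9-O10 and 1.23 Å for C9-H9 and 1.83 Å for C4-C9 at the transition state of channel 1. What about the two new bonds at C9? C9-C3 has made 71% of its change in bond order, and C9-O10 has made 15% of its change in bond order. Side by side, at the transition state of channel 1, C9-O10 is less advanced than C9-C3. On position, the transition state is central in both channels.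

How do the product sides compare? The reaction energy in electronic energy at B3LYP-D3/TZVP in the gas phase (between the molecules of the two sides, each as the data set optimised it on its own) on channel 1, 32.1 kcal/mol, is higher than that on channel 2, 11.8 kcal/mol.

That leaves the verdict on the barriers: channel 2 has the lower barrier of the two channels told here. In figures, the barrier in electronic energy at B3LYP-D3/TZVP in the gas phase (above the separate reactants, each as the data set optimised it on its own) of channel 2 lies 28.5 kcal/mol below that of channel 1.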